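`CC(=O)[CH:8]([C:6](C)=[O:7])[SiH:3](C)C>>CC(=O)/[CH:8]=[C:6](\C)[O:7][SiH:3](C)C`

`C[C:6](=[O:7])[C@H:8](c1ccccn1)[SiH:3](C)C>>C/[C:6]([O:7][SiH:3](C)C)=[CH:8]\c1ccccn1`

Taken from left to right as drawn, each of the two reactions is a 1,3-shift of a silyl group from carbon to oxygen.

Same in both members: on the left-hand side, a silyl group, Si3 with its two methyl groups and one hydrogen, is bonded to C8. C8 also carries a hydrogen and the carbonyl carbon C6, which holds O7 and a methyl group. On the right-hand side of both, Si3 sits on O7, and C6 and C8 share a carbon-carbon double bond. Bond changes, once for both: Si3-O7 is the new bond, and Si3-C8 is lost. C8-C6 rises to a double bond, and C6-O7 drops to a single bond.

The one group that changes is the remaining substituent on C8. In the acetyl member it is an acetyl group, bonded through its carbonyl carbon. That left-hand side therefore has two acetyl groups on C8: the labelled one, with C6 and O7, is the one whose bonds change, and the unlabelled one is the varied group. In the 2-pyridyl member it is a six-membered ring, bonded through the ring carbon next to the ring nitrogen. On both sides of both reactions, the varied group sits directly on C8, an atom whose bonds change.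

Either member's reaction energy is a difference between the reactant and the product, each at its lowest located minimum: right-hand side less left-hand side; the four reaction energies are computed at B3LYP-D3(BJ)/def2-SVP for the gas phase; the structures of reactants and products were optimised once, at B3LYP-D3(BJ)/def2-SVP, and their harmonic frequencies come from that level too; lower means more negative or less positive, and a lower member is named only where the two differ by more than 1.0 kcal/mol; each free energy is that of ideal gases at 1 atm and 298.15 K.

In electronic energy the acetyl member shows a reaction energy of -13.1 kcal/mol, the 2-pyridyl member one of -9.7 kcal/mol: a difference of 3.4 kcal/mol, and the acetyl member lies lower.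

In free energy, -13.2 kcal/mol is computed as the reaction energy of the acetyl member, -10.2 kcal/mol as that of the 2-pyridyl member: the acetyl member is lower in reaction energy by 3.0 kcal/mol.

On paper, the 2-pyridyl member's reaction forwards and the acetyl member's backwards add up to an exchange, whose energy is the 2-pyridyl member's reaction energy less the acetyl member's.

The acetyl member's reaction energy shifts by -0.1 kcal/mol between electronic energy and free energy; the 2-pyridyl member's shifts by -0.5 kcal/mol: the difference goes from +3.4 kcal/mol to +3.0 kcal/mol, a change of 0.4 kcal/mol.

For 196 counted pairs from 185 reactions of the class, a reaction energy shifts by 0.5 kcal/mol in the median, a difference by 0.6 kcal/mol (sizes only); eight in ten differences change by 1.2 kcal/mol at most; 145 pairs can be ranked in electronic energy, and in free energy the ranking is unchanged in 136, reversed in none and lost, as too close, in 9; the pairs counted for the class include this pair.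

Given a further pair from this class, the difference in free energy can be put equal to the one in electronic energy, a rule that is off by 1.2 kcal/mol or less eight times out of ten; the lower member stays the lower in 136 of 145 pairs that can be ranked; in this class one reaction energy alone shifts no more than a difference changes: 0.5 kcal/mol against 0.6 kcal/mol in the median; the counts compare one setting with the other and give no verdict on the harmonic treatment.

Held against that rule, this pair's difference changes by 0.4 kcal/mol, within the rule's 1.2 kcal/mol; the acetyl member stays the lower member, in electronic energy and in free energy.

How often such an estimate holds was counted on some computed cases of the class; for further cases it may hold less often.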